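`C[C:3](=[O:4])[C:5](c1ccco1)=[C:10]=[O:1].C[C:8]#[CH:9]>>C[c:3]1[o:4][c:8](C)[cH:9][c:10](=[O:1])[c:5]1-c1ccco1`

`C[C:3](=[O:4])[C:5](c1ccco1)=[C:10]=[O:1].CO[C:8]#[CH:9]>>CO[c:8]1[o:4][c:3](C)[c:5](-c2ccco2)[c:10](=[O:1])[cH:9]1`

The two reactions drawn here belong to one class: read from left to right, each is a [4+2] cycloaddition of an alpha-oxoketene with an alkyne to a 4H-pyran-4-one.

What stays the same in both: the ketene. C5 carries a furan ring, an acetyl group through C3, and the ketene unit C10 and O1. C3 bears a methyl group and the carbonyl oxygen O4. The other molecule is a terminal alkyne, with C8 triple-bonded to C9 and a hydrogen on C9.

Two bonds form in each reaction, O4-C8 and C10-C9: the acetyl oxygen ends up on the substituted alkyne carbon, the ketene carbon on the alkyne carbon with the hydrogen. No bond breaks outright. As drawn, O4-C3 drops to a single bond, C5-C10 drops to a single bond, C3-C5 rises to a double bond, and the triple bond C8-C9 is a double bond in the product.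

The one group changed is the one on C8: a methyl group in the methyl member, and in the methoxy member a methoxy group, attached through its oxygen. It stands directly on a reacting atom, an alkyne carbon that gains a bond, and C9 is its neighbour.

Each product holds a six-membered ring with one oxygen in it. Around the ring: O4, C3, C5, C10, C9, C8. C10 keeps O1 as a carbonyl oxygen, C3 its methyl group, C5 the furan ring. The methyl member's product has methyl groups on both C3 and C8; the methoxy member's has a methyl group on C3 and a methoxy group on C8.

Every barrier below is an electronic energy at B3LYP-D3(BJ)/def2-SVP; each structure is the one optimised in the gas phase, with the solvent model added by a single-point calculation; a gap is called only where it is larger than 1.0 kcal/mol; for either member a barrier is the height above the separated molecules.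

In the gas phase one finds a barrier of 14.1 kcal/mol for the methyl member and of 5.1 kcal/mol for the methoxy member, a gap of 9.0 kcal/mol with the methoxy member as the lower.

In a conductor-like polarizable continuum model of toluene the barrier is 14.8 kcal/mol for the methyl member and 6.3 kcal/mol for the methoxy member; the methoxy member's is the lower by 8.5 kcal/mol.

The barriers move by +0.7 kcal/mol for the methyl member and by +1.2 kcal/mol for the methoxy member between the gas phase and the conductor-like model of toluene; the gap, the methoxy member's barrier less the methyl member's, goes from -9.0 kcal/mol to -8.5 kcal/mol: a move of 0.5 kcal/mol.

Over 299 counted pairs, made of 216 reactions of this class, a barrier's move has a median size of 1.4 kcal/mol, a gap's move one of 0.2 kcal/mol, and eight of ten gaps move by no more than 0.4 kcal/mol; where the gap is called in the gas phase, in 196 pairs, the order holds in the conductor-like model of toluene in 181, turns in none and is too close to call in 15; the count takes in this pair too.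

If a further pair of this class is in question, take the gap in the gas phase as the estimate of the gap in the conductor-like model of toluene, usually to within 0.4 kcal/mol; against a gap's 0.2 kcal/mol, a barrier's own median move is 1.4 kcal/mol: twice as much or more; how true the continuum model is lies outside these numbers.

With 0.5 kcal/mol, the move of this pair's gap lies beyond the allowance of 0.4 kcal/mol; the pair's order holds: the methoxy member has the lower barrier in the gas phase and in the conductor-like model of toluene.

How often such an estimate holds was counted on some computed cases of the class; for further cases it may hold less often.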